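How far along its path from the two molecules to the product does the saddle point of this step lie, and where does that stand among steps of its class?

Start with the bonds that have to be made and broken in `C[N-:7][N+:3]#[C:8]C(F)(F)F.C[C:2]([N+](=O)[O-])=[CH2:6]>>C[N:7]1[N:3]=[C:8](C(F)(F)F)[C@:2](C)([N+](=O)[O-])[CH2:6]1`. Two bonds form, C8-C2 and N7-C6, and no bond is drawn as breaking outright. C2-C6 drops to a single bond, and C8-N3 goes from the triple bond drawn on the left of the arrow to the double bond drawn on the right.

The step drawn here, read from left to right, is a 1,3-dipolar cycloaddition of a nitrile imine to an alkene.

Now take the molecules one at a time and look at what each carries at the atoms that react. On one side stands `C[N-:7][N+:3]#[C:8]C(F)(F)F`. Its three reacting atoms make a chain, with N3 in the middle, joined to N7 by a single bond and to C8 by a triple bond. N7 carries a methyl group and the formal negative charge, N3 carries the formal positive charge, and C8 carries a trifluoromethyl group.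

On the other side stands `C[C:2]([N+](=O)[O-])=[CH2:6]`. C2 and C6 are the two carbons of its double bond. C6 is a methylene end, with two hydrogens and no other group. C2 bears two groups, a methyl group and a nitro group. So the new bond C8-C2 joins the carbon with the trifluoromethyl group to the carbon with the nitro group, and the new bond N7-C6 joins the nitrogen with the methyl group to the methylene end.

The product is `C[N:7]1[N:3]=[C:8](C(F)(F)F)[C@:2](C)([N+](=O)[O-])[CH2:6]1`. Here N7, N3, C8, C2 and C6 are closed into a ring. N7 keeps its methyl group and is bonded to N3 and C6. N3 is double-bonded to C8, and C8 keeps its trifluoromethyl group. C2 now has four neighbours, namely its methyl group, the nitrogen of its nitro group, C8 and C6, and it is drawn as a stereocentre. No hydrogen changes its place anywhere in the step, and the formal charges on N7 and N3 are gone.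

At the saddle point the reacting atoms N7, N3, C8, C2 and C6 form a ring of five atoms.

A bond's progress is the share made of its change in Wiberg bond order from end to end of the path; the energies, electronic, in the gas phase, at B3LYP-D3(BJ)/def2-SVP, count from the complex of the two partners. 10.5 kcal/mol is the barrier, -58.2 kcal/mol the reaction energy. The saddle point in numbers: C8-C2 2.37 Å (bond order 0.21) and N7-C6 2.31 Å (bond order 0.25). There the two forming bonds have come 23% of their way on the mean; in its class, 273 steps computed alike, the median is 23% and eight of ten lie between 19% and 26%: this step lies inside that span. Halved at the median of their reaction energies, -56.0 kcal/mol, these steps show a median of 22% at the saddle points of the more downhill half and of 25% in the other half: in this class the bonds have come less far at the saddle points of the more downhill steps; this step is of the more downhill half. Beside two other classes computed alike, from the most downhill on, each with its median reaction energy and the median of how far the bonds have come at its saddle points: this step's own class, 273 steps: -56.0 kcal/mol, 23%; 162 steps of the kind a [3,3]-sigmatropic rearrangement of an allylic cyanate or thiocyanate to an isocyanate or isothiocyanate: -29.8 kcal/mol, 38%; 45 steps of the kind a loss of dihydrogen from a cyclohexa-1,4-diene to an arene: -3.4 kcal/mol, 47%.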